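`[CH:7]#[N+:3][O-:5].N#CCOC(=O)[CH:9]=[CH2:1]`

Which bonds have to be made and broken, C7-C9 and O5-C1 among them, in `[CH:7]#[N+:3][O-:5].N#CCOC(=O)[CH:9]=[CH2:1]>>N#CCOC(=O)[C@@H:9]1[CH:7]=[N:3][O:5][CH2:1]1`?

The step drawn here, read from left to right, is a 1,3-dipolar cycloaddition of a nitrile oxide to an alkene.

Two bonds form, C7-C9 and O5-C1. Every atom joined on the left stays joined on the right, so the drawing shows no bond that breaks.

Which atoms does each molecule bring? The nitrile oxide `[CH:7]#[N+:3][O-:5]` is a chain of three heavy atoms: C7, N3 and O5. C7 bears one hydrogen and is joined to N3 by a triple bond. N3 carries a formal positive charge and O5, at the other end of the chain, a formal negative charge. The alkene `[CH2:1]=[CH:9]C(=O)OCC#N` brings C1 and C9, joined by a double bond. C1 is a methylene end with two hydrogens, and C9 bears one hydrogen and the ester group.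

What sits beyond the reacting atoms? The carbonyl carbon of the ester stands directly on C9. Its single-bonded oxygen leads to a methylene group, and that methylene group carries the cyano group. All of these atoms keep their bonds as drawn.

Which end meets which? C7 joins C9, the alkene carbon that bears the ester group. O5 joins C1, the methylene end.

What becomes of the bonds already present? C9-C1 drops to a single bond. C7-N3 is drawn triple on the left and double on the right. N3-O5 is drawn single on both sides. The formal charges on N3 and O5 are absent from the product as drawn.

What is new in the product `N#CCOC(=O)[C@@H:9]1[CH:7]=[N:3][O:5][CH2:1]1`? It has a five-membered ring of C9, C7, N3, O5 and C1. C9 is now a stereocentre, drawn as one configuration, and its ester group is the only substituent on the ring.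

Both barriers count from the separated molecules, at B3LYP-D3(BJ)/def2-SVP, with geometries and harmonic frequencies of that level, as ideal gases at 298.15 K and 1 atm each; in this class two molecules meet at the saddle point. From electronic to Gibbs free energy a barrier adds three changes: zero-point energy, thermal enthalpy, and entropy times minus the temperature. The barrier goes from 7.6 kcal/mol in electronic energy to 20.1 kcal/mol in free energy: by +12.5 kcal/mol. Two molecules become one unit at the saddle point, so free motion turns into vibration: the entropy term alone comes to +12.1 kcal/mol.

Over 1,460 counted reactions of the class: a median of +13.2 kcal/mol, +11.6 kcal/mol to +14.5 kcal/mol for four in five; here it lies inside that range. Among these reactions a correction of +13.2 kcal/mol brought the electronic barrier to the one in free energy, within a margin of 1.6 kcal/mol, in at least four cases in five. 7.6 kcal/mol plus 13.2 kcal/mol makes 20.8 kcal/mol; computed: 20.1 kcal/mol; the gap, 0.7 kcal/mol, lies inside the margin.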